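Question: for the step `CCO[C:7](=[O:5])[C@H:4](C)[Si:6](C)(C)C>>CCO/[C:7]([O:5][Si:6](C)(C)C)=[CH:4]\C`, how high is the barrier, how long are the two changing silicon bonds at the transition state, and where on the path does that transition state stand?

The forecaster pictured one concerted migration in which Si6 would slide from C4 to O5 within a single molecule. The step drawn here, read from left to right, is a 1,3-shift of a silyl group from carbon to oxygen. In the reactant, C4 bears a methyl group, a hydrogen and the trimethylsilyl group and is joined to the ester carbon C7, which carries O5 and the ethoxy group. In the product, O5 bears the silyl group, and C7 and C4 are joined by a double bond. Si6-O5 forms and Si6-C4 breaks, while C4-C7 rises to a double bond and C7-O5 drops to a single bond.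

Silicon was expected to pass through a hypervalent arrangement with the departing C4 and the arriving O5 at its apical sites, but that placement is mistaken, since C7 holds these atoms too close together for both to be apical. The forecaster reasoned that the silicon-oxygen bond would be much stronger than the silicon-carbon bond, so that the step would release energy. The alkoxy group on C7 should stabilize the developing enol-type system. The methyl group on C4 was expected to give the emerging alkene mild help. The three methyl groups on silicon were thought to leave the shift unblocked. The forecaster argued that building a hypervalent silicon would keep the barrier up. It reasoned that the ionic character of the silicon bonds and the energy released would pull the barrier down again.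

The forecaster judged that Si6 would stand roughly midway between C4 and O5 at the transition state. Si6-C4 should be clearly stretched from its normal length, and Si6-O5 should still exceed its length in the product. The forecaster concluded that bond making and bond breaking would run in step. With the energy release moderate, the transition state should sit near the middle of the path.

Now the energies. Energies are given in electronic energy at ωB97M-V/def2-TZVP//B3LYP-D3(BJ)/def2-SVP in the gas phase, unless something else is named, and a barrier is counted from the minimum at the reactant end of the path. The calculation gives a barrier of 33.9 kcal/mol in electronic energy above the minimum at the reactant end of the path at ωB97M-V/def2-TZVP//B3LYP-D3(BJ)/def2-SVP in the gas phase. The blind forecast of 31.0 kcal/mol for the barrier in electronic energy above the minimum at the reactant end of the path at ωB97M-V/def2-TZVP//B3LYP-D3(BJ)/def2-SVP in the gas phase came out 2.9 kcal/mol too low. The same path carries a reaction energy of 3.8 kcal/mol in electronic energy between the minima at the two ends of the path at ωB97M-V/def2-TZVP//B3LYP-D3(BJ)/def2-SVP in the gas phase. The forecast that the step would release energy does not hold at this level.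

The saddle point has a single imaginary frequency of 327i cm-1. Along the path the bonds change in one stage. Looking at the motion across the saddle point, of the stretching of the two forming and breaking bonds in the imaginary mode, Si6-C4 makes up 66%.

The silyl group starts out on carbon, with Si6-C4 measuring 1.93 Å at the reactant end of the path. Next comes Si6-C4 measuring 2.34 Å at the transition state. The forecast of 2.30 Å for Si6-C4 came out 0.04 Å too short, which counts as a hit. On the oxygen side the path ends with Si6-O5 measuring 1.71 Å at the product end of the path. Set against that stands Si6-O5 measuring 1.95 Å at the transition state. The forecast of 2.00 Å for Si6-O5 came out 0.05 Å too long, which counts as a hit.

Charges are IAO charges and bond orders are Wiberg bond orders in the IAO basis, at B3LYP-D3(BJ)/def2-SVP. The two silicon bonds show Si6-O5 with a bond order of 0.41 at the transition state and Si6-C4 with a bond order of 0.34. Within the ester part of the molecule the calculation has C4-C7 with a bond order of 1.32 and C7-O5 with a bond order of 1.27. The charge on silicon comes next, with a charge of 1.11 e on Si6 at the reactant end of the path and a charge of 1.21 e on Si6 at the transition state. On carbon the pair is a charge of -0.41 e on C4 at the reactant end of the path and a charge of -0.38 e on C4 at the transition state. On oxygen the pair is a charge of -0.48 e on O5 at the reactant end of the path and a charge of -0.56 e on O5 at the transition state.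

The remaining question is how far the bonds have come. Si6-O5 stands at 56% of its change in bond order. Si6-C4 stands at 58% of its change in bond order. The two forming and breaking bonds have made 57% of their change in bond order on average. As for where the saddle point stands on the path, the blind forecast that the transition state would be central holds: this is a central transition state.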